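The question: which bonds change in this step, and what does the calculation give for its barrier and for a next step of its class?

The bonds to be made in `[CH:7]#[N+:5][NH-:9].C[C:8](C1CC1)=[CH2:4]>>C[C@@:8]1(C2CC2)[NH:9][N:5]=[CH:7][CH2:4]1` are C7-C4 and N9-C8, and none of the bonds drawn on the left breaks. As drawn, from left to right, this step is a 1,3-dipolar cycloaddition of a nitrile imine to an alkene.

The nitrile imine `[CH:7]#[N+:5][NH-:9]` is the parent one, a chain of three heavy atoms: C7, N5 and N9. C7 is a carbon with one hydrogen and a triple bond to N5. N5 carries the formal positive charge. N9, joined to N5 by a single bond, carries the formal negative charge and one hydrogen. The two ends of this chain, C7 and N9, are the atoms that take up new bonds. The alkene `[CH2:4]=[C:8](C)C1CC1` has its double bond between C4 and C8. C4 is a methylene end with two hydrogens. C8 has no hydrogen: it bears a methyl group and a cyclopropyl group, and the three-membered ring of that group takes no part in the bond changes as drawn. C7, the carbon end of the nitrile imine, joins the methylene end C4, and N9, the nitrogen end, joins C8. C7-N5 drops to a double bond. C4-C8 drops to a single bond. The product `C[C@:8]1(C2CC2)[CH2:4][CH:7]=[N:5][NH:9]1` is a neutral ring of five atoms. In it C7 bears its hydrogen and a double bond to N5, C4 is a ring methylene, N9 keeps its hydrogen, and C8 is a stereocentre, drawn as one enantiomer, with the methyl group, the cyclopropyl group, N9 and C4 around it.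

Geometries from B3LYP-D3(BJ)/def2-SVP; on them electronic energies in the gas phase, barriers from the separated molecules. At B3LYP/def2-SVP this step's barrier is 11.2 kcal/mol, at B3LYP-D3(BJ)/def2-SVP 4.9 kcal/mol: a move by -6.3 kcal/mol. Its class, 173 steps computed alike, has a median of -6.6 kcal/mol for that change, with eight of ten from -7.9 kcal/mol to -5.7 kcal/mol: this step lies inside that span. Add the class's median to a barrier at B3LYP/def2-SVP: in eight of ten or more of these steps the sum lay within 1.3 kcal/mol of the barrier at B3LYP-D3(BJ)/def2-SVP; on a next step of the class allow for as much. For this step the sum is 4.6 kcal/mol and the barrier at B3LYP-D3(BJ)/def2-SVP 4.9 kcal/mol: 0.3 kcal/mol apart, within the allowance.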